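Question: for the addition of `[O-:7][N+:3]#[C:6]Br` to `CC(=O)OC[CH:9]=[C:2](C)C`, how high is the barrier, and how does the number depend on the level at which it is evaluated?

The bonds change within a ring of five reacting atoms at the saddle point: C6, N3 and O7 come from the bromine-bearing molecule, C2 and C9 from the alkene. With labels the step is `Br[C:6]#[N+:3][O-:7].CC(=O)OC[CH:9]=[C:2](C)C>>CC(=O)OC[C@@H:9]1[O:7][N:3]=[C:6](Br)[C:2]1(C)C`. In the reactant, C6 carries the bromine and is triply bonded to N3, which holds a formal positive charge; O7 holds the formal negative charge. In the alkene, C2 bears two methyl groups, and C9 bears one hydrogen and the methylene group that leads to the acetate. Two bonds form. C6-C2 is a new bond to the dimethyl carbon, and O7-C9 is a new bond to the other alkene carbon. C2-C9 drops to a single bond, and C6-N3 drops from a triple to a double bond. The product `CC(=O)OC[C@@H:9]1[O:7][N:3]=[C:6](Br)[C:2]1(C)C` holds these atoms in a heterocycle in which C9 has become a stereocentre.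

The saddle point and the minima on both sides were optimised at B3LYP-D3(BJ)/def2-SVP in the gas phase; each other level is a single point on those structures. What does the climb cost at the geometry's own level? What does each of the other levels make of it?

A convention comes before any energy: what follows is electronic energy at B3LYP-D3(BJ)/def2-SVP in the gas phase wherever nothing else is named, with each barrier counted from the separated molecules. For the addition the optimisation level yields a barrier of 6.5 kcal/mol in electronic energy above the separated molecules at B3LYP-D3(BJ)/def2-SVP in the gas phase, and the product side lies at a reaction energy of -50.6 kcal/mol in electronic energy between the separate, relaxed molecules of the two sides at B3LYP-D3(BJ)/def2-SVP in the gas phase.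

Next comes the level with the other basis set, for which the single points give a barrier of 4.1 kcal/mol in electronic energy above the separated molecules at B3LYP-D3(BJ)/6-31G(d)//B3LYP-D3(BJ)/def2-SVP in the gas phase. As for the shift, set against B3LYP-D3(BJ)/def2-SVP, B3LYP-D3(BJ)/6-31G(d)//B3LYP-D3(BJ)/def2-SVP lowers the barrier, counted from the separated molecules, by 2.5 kcal/mol, both in electronic energy in the gas phase. The same level has a reaction energy of -55.9 kcal/mol in electronic energy between the separate, relaxed molecules of the two sides at B3LYP-D3(BJ)/6-31G(d)//B3LYP-D3(BJ)/def2-SVP in the gas phase.

The remaining level returns a barrier of 15.3 kcal/mol in electronic energy above the separated molecules at M06-2X/def2-TZVP//B3LYP-D3(BJ)/def2-SVP in the gas phase, along with a reaction energy of -54.4 kcal/mol in electronic energy between the separate, relaxed molecules of the two sides at M06-2X/def2-TZVP//B3LYP-D3(BJ)/def2-SVP in the gas phase. For this level, set against B3LYP-D3(BJ)/def2-SVP, M06-2X/def2-TZVP//B3LYP-D3(BJ)/def2-SVP raises the barrier, counted from the separated molecules, by 8.8 kcal/mol, both in electronic energy in the gas phase.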